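A: Which groups sit next to the metal in this step?

B: Here is the step: `CC(C)(C)c1cccn2c(C3(c4cc[c:4]([Br:2])cc4)CC3)cnc12.[Cu:1]<-1(<-[n]2c(-c3[n]1cccc3)cccc2)[N:3]1CCCC1=O>>[Cu:1]<-1(<-[n]2c(cccc2)-c2cccc[n]12)([N:3]1C(=O)CCC1)([Br:2])[c:4]1ccc(C2(c3n4c(nc3)c(C(C)(C)C)ccc4)CC2)cc1`. In the starting complex Cu1 carries bipyridine and a deprotonated pyrrolidinone. The ring nitrogen N3 is bonded to Cu1, and the neighbouring ring carbon carries the carbonyl. An arrow in the drawing is a bond whose two electrons come from the ligand.

A: How do the partners lie at the start?

B: The aryl bromide carries Br2 on C4, and the para carbon of its benzene ring bears a cyclopropane. That cyclopropane carbon also bears an imidazole ring fused to a pyridine ring, and the pyridine ring carries a tert-butyl group. The two molecules lie together as a single complex at the start. At the start the aryl halide lies beside the complex and is not bound to Cu1, so the barrier holds its whole approach.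

A: What kind of step is it?

B: What happens here is an oxidative addition of an aryl halide to a neutral copper complex. By the drawing, Cu1-C4 and Cu1-Br2 form while C4-Br2 breaks. The end form keeps the bipyridine and N3 on Cu1, and the cyclopropane stays on the benzene ring. OrbMol v2 (a neural network potential) produced both geometries and energies. All three points were computed with paired spins, as a singlet.

A: What did the forecaster have to go on?

B: The forecaster had the structures, the type of step, the method and a remark on the start, and no number. The forecaster read Cu1 as an electron-rich neutral centre with a filled d shell. It took the anionic nitrogen N3 as a strong donor that raised the filled metal orbitals and pushed electron density into the antibonding orbital of C4-Br2. It judged that copper resisted giving up further electrons, however, so the step looked feasible yet costly. The para substituent seemed remote and nearly neutral electronically, and the tert-butyl end lay too far off to matter. With a carbon-bromine bond of moderate strength, it pictured a concerted saddle point with a substantial barrier, raised a little by losing the weak attraction of the starting encounter. The new bonds seemed to repay the broken bond and the strain on the copper only in part, even with bipyridine helping as donor and acceptor, so it placed the crowded high-valent product uphill. It reasoned that an uphill step pointed to a late saddle point, with the new metal-carbon bond almost made and the carbon-bromine bond well stretched.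

A: What did the calculation find for the energy?

B: OrbMol v2 approximates ωB97M-V/def2-TZVPD, and a small network taught at this level on like steps corrected its electronic energies. Zero-point energy is left out of the electronic energies. Gas-phase electronic energy is meant, measured from the starting minimum. The step has an activation barrier of 26.4 kcal/mol. Just one starting arrangement and conformer of the partners was followed. On the barrier the forecaster said 27.0 kcal/mol, which is 0.6 kcal/mol too high. Counted from the start, the final form is 22.1 kcal/mol higher. The guess for the end minus the start, 9.0 kcal/mol, was 13.1 kcal/mol too low.

A: How do the bonds stand along the path?

B: C4-Br2 is 1.90 Å in the reactant form, 2.28 Å at the transition state and 2.88 Å in the product form. For C4-Br2 in the transition structure the forecast stood at 2.15 Å, 0.13 Å too short. At the saddle point Cu1-C4 is 2.03 Å, in the product form 1.90 Å. The guess of 2.00 Å for Cu1-C4 at the saddle came out 0.03 Å too short. Cu1-Br2 is 2.36 Å at the saddle point and 2.30 Å in the product form. At the transition state Cu1-N3 is 1.96 Å, in the product form 1.90 Å.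

A: And the angles at Cu1?

B: At the transition state the angle C4-Cu1-Br2 is 62°, in the product form 86°. The angle N3-Cu1-C4 is 94° in the transition state and 84° in the product form. At the end of this step one nitrogen of the chelating ligand is held only loosely by copper.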